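Take the drawing, `CC(C)(C)/[C:1](=[CH:9]/[CH-:6][N+:7]#[C:2]C)[CH3:5]>>CC(C)(C)[C:1](/[CH:9]=[CH:6]\[N:7]=[CH:2]\C)=[CH2:5]`, and name the bonds: H5-C2 forms, H5-C5 breaks. The step drawn here, read from left to right, is a [1,6] shift of hydrogen from a methyl group, cis to the dipole on the far carbon of the vinyl group, to the nitrile carbon of a C-vinyl nitrile ylide, giving a 2-azatriene.

What sits around those atoms? C5 is a methyl carbon on C1, and C1 also carries a tert-butyl group. C2 carries a methyl group of its own and is bonded to N7, which holds the formal plus charge. C6, next to N7, holds the formal minus charge. C1 is doubly bonded to C9, and C9 is joined to C6. So the hydrogen has to cross between the two ends of a chain: C5, C1, C9, C6, N7, C2.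

What else does the drawing demand of you? C5-C1 rises to a double bond. C1-C9 drops to a single bond. C9-C6 rises to a double bond. N7-C2 drops from a triple to a double bond. The formal charges are gone on the right-hand side. That leaves you with some open questions. How far have the bonds to H5 come at the saddle point? What charge does H5 carry on its way across? How high is the climb, and where does the step end?

Begin with the distances. The two ends of the path give you the reference points: an H5-C5 distance of 1.11 Å at the reactant end of the path, and an H5-C2 distance of 1.11 Å at the product end of the path. The optimised structure in between has H5-C2 at 1.43 Å and H5-C5 at 1.30 Å at the transition state. To compare how far each bond has come you need a common measure, and here the bond orders are of Wiberg's kind, in the IAO basis and the charges are IAO charges, at B3LYP-D3(BJ)/def2-SVP. The two bonds to H5 show a bond order of 0.39 for H5-C2 at the transition state and a bond order of 0.54 for H5-C5. H5-C2 stands at 42% of its change in bond order, and H5-C5 stands at 44% of its change in bond order. Which of them has come further? At the transition state, H5-C5 and H5-C2 are about equally far along. Is there one number for that balance? The calculation reports a synchronicity of 0.99 at the transition state. And where does the saddle point lie between the two ends? The transition state is central, and on average the two forming and breaking bonds stand at 43% of their change in bond order at the transition state.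

What about the chain in between? The same structure has a bond order of 1.25 for C5-C1, a bond order of 1.52 for C1-C9 and a bond order of 1.31 for C9-C6. And along the whole path? Along the path the bonds change in one stage.

Now the charge question. For the travelling hydrogen, the calculation places 0.13 e on H5 at the reactant end of the path and 0.12 e on H5 at the transition state. The receiving carbon has -0.04 e on C2 at the reactant end of the path and 0.03 e on C2 at the transition state. The carbon giving up the hydrogen has -0.39 e on C5 at the reactant end of the path and -0.36 e on C5 at the transition state.

Turn to the energy. Unless something else is named, barriers are counted from the minimum at the reactant end of the path and given in electronic energy with zero-point energy, in the gas phase, at ωB97M-V/def2-TZVP//B3LYP-D3(BJ)/def2-SVP. How high is the climb? The calculation finds an 11.2 kcal/mol barrier above the minimum at the reactant end of the path, in electronic energy with zero-point energy at ωB97M-V/def2-TZVP//B3LYP-D3(BJ)/def2-SVP in the gas phase. And where does the step end? It closes with a -24.8 kcal/mol reaction energy between the minima at the two ends of the path, in electronic energy with zero-point energy at ωB97M-V/def2-TZVP//B3LYP-D3(BJ)/def2-SVP in the gas phase.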